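Which bonds have to be made and broken to turn the two molecules on the left of `N#C[C:6]1=[CH:8][CH:7]=[CH:9]CC1.C[C:2]#[C:5]C#N>>C[C:2]1=[C:5](C#N)[C@@H:9]2CC[C@@:6]1(C#N)[CH:8]=[CH:7]2` into the one molecule on its right?

As drawn, from left to right, this step is a Diels-Alder reaction with an alkyne as the dienophile.

Two bonds have to be made: C6-C2 and C9-C5. As drawn, neither molecule loses an atom, and each remaining change is a change of bond order. C6-C8 drops to a single bond, and C7-C9 drops to a single bond. C8-C7, drawn single on the left, rises to a double bond. C2-C5, drawn triple on the left, becomes a double bond.

The diene `N#C[C:6]1=[CH:8][CH:7]=[CH:9]CC1` is a ring of six carbon atoms, with C6 and C9 as the ends of its diene unit and two methylene groups completing the ring. The alkyne `C[C:2]#[C:5]C#N` is an open chain with C2 and C5 as its triple-bonded carbons. The product `C[C:2]1=[C:5](C#N)[C@H:9]2[CH:7]=[CH:8][C@:6]1(C#N)CC2` is a bridged bicycle: C6 and C9 are its bridgeheads, linked by three bridges, namely C2-C5, C8-C7 and the two methylene groups.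

At the new bond C6-C2, a ring carbon bearing a cyano group meets an alkyne carbon bearing a methyl group. At the new bond C9-C5, a ring carbon bearing a hydrogen atom meets an alkyne carbon bearing a cyano group.

In this class two molecules become one; everything here is at B3LYP-D3(BJ)/def2-SVP in the gas phase, the geometries and harmonic frequencies too; the two reaction energies told here are taken between the separate, relaxed molecules of the two sides, as the product side's energy less the reactant side's. The electronic reaction energy of this step, -44.4 kcal/mol, becomes -40.2 kcal/mol with zero-point energy: the correction amounts to +4.2 kcal/mol. The correction is a change in zero-point energy, the energy that every vibration keeps even at absolute zero: where two molecules join, part of their translation and rotation turns into new vibrations, which add to the product side's zero-point energy. Taking every class together, over 22,029 computed steps in which two molecules become one, none larger than 28 non-hydrogen atoms, around a median of +4.5 kcal/mol, four in five of the corrections lie from +3.4 kcal/mol to +5.6 kcal/mol; for a step whose class is not counted, that gives: electronic reaction energy plus 4.5 kcal/mol, margin 1.1 kcal/mol. That margin comes from the classes counted, most of them cycloadditions, and holds less often outside them. Counting this class alone, 121 steps give a median correction of +4.5 kcal/mol, four in five between +3.7 kcal/mol and +5.2 kcal/mol; the step told here stands inside that range. On a further step of the class the estimate of the reaction energy with zero-point energy is its electronic reaction energy plus 4.5 kcal/mol, give or take 0.8 kcal/mol (how far that range reaches from its median); it is the correction's spread that the margin measures: how accurate the reaction energy is at this level is another matter. On this step the coarser rule gives -39.9 kcal/mol against -40.2 kcal/mol computed: 0.3 kcal/mol apart, inside the coarser rule's margin of 1.1 kcal/mol. The class's rule yields -44.4 kcal/mol plus 4.5 kcal/mol, that is -39.9 kcal/mol, and leaves 0.3 kcal/mol to the computed -40.2 kcal/mol: inside the class's margin of 0.8 kcal/mol; of the two rules neither lands nearer.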